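`C[SiH:2](C)[C:9](c1ccc(C#N)cc1)=[O:8]`

Question: which bonds does this step make and break, and what stands at its reacting atoms? The carbonyl carbon C9 carries a dimethylsilyl group through Si2 and also a benzene ring with a cyano group para to C9. The step as drawn is `C[SiH:2](C)[C:9](c1ccc(C#N)cc1)=[O:8]>>C[SiH:2](C)[O:8][C:9]c1ccc(C#N)cc1`. As drawn, from left to right, this step is a 1,2-shift of silicon from carbon to oxygen in an acylsilane.

The reactant is one neutral molecule with a carbonyl group, C9 double-bonded to O8, and with silicon bound directly to that carbonyl carbon. Si2 bears two methyl groups and one hydrogen in addition to C9. O8 is terminal, with C9 as its sole neighbour. The product is also one neutral molecule, built from the same atoms, and it is a carbene: C9 has two bonds and no hydrogen, and O8 stands between Si2 and C9 as a siloxy oxygen. One new bond appears on the product side, between silicon and oxygen: Si2-O8 forms. One bond of the reactant side is gone: Si2-C9 breaks. C9-O8 drops to a single bond. Si2 has four bonds on each side, with O8 as its partner on the right where C9 stands on the left.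

The class is one in which one molecule becomes another; for both reaction energies the reactant side's energy is taken off the product side's: a difference between the reactant and the product, each at its lowest located minimum; the geometries, the harmonic frequencies and the energies all come from one level, B3LYP-D3(BJ)/def2-SVP in the gas phase. The electronic reaction energy of this step, 30.4 kcal/mol, becomes 29.7 kcal/mol with zero-point energy: the correction amounts to -0.7 kcal/mol. Every vibration keeps some energy even at absolute zero, its zero-point energy; as many molecules leave as entered, and what changes is how stiff the vibrations are. Class aside, over 14,077 computed steps in which one molecule becomes another, none larger than 26 non-hydrogen atoms, the middle one of the corrections is 0.0 kcal/mol; four in five stay between -0.9 kcal/mol and +1.8 kcal/mol; for any such step of a class not counted here the electronic reaction energy stands as the estimate; margin 1.8 kcal/mol. Counting this class alone, 105 steps give a median correction of -0.7 kcal/mol, four in five between -0.9 kcal/mol and -0.3 kcal/mol; this step lies inside that range. For a further step of the class: take 0.7 kcal/mol off its electronic reaction energy to obtain the one with zero-point energy; margin 0.4 kcal/mol (how far that range reaches from its median); the two margins come from how far the corrections scatter; the error of the level itself is in neither. Worked on this step, the rule by the count of molecules keeps 30.4 kcal/mol; computed: 29.7 kcal/mol; 0.7 kcal/mol apart, inside the count's margin of 1.8 kcal/mol. The class's rule on this step: 30.4 kcal/mol less 0.7 kcal/mol gives 29.7 kcal/mol, which is the computed value to the tenth; on this step the class's rule is the closer of the two.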